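`CCc1ccccc1C[C@@H]1CCc2cc(OC)ccc2[C:5]1=[O:3].[RuH:4]<-1<-2<-3<-4<-5<-6([N](S(C)(=O)=O)CC[NH2:1]1)<-[cH]1[c]2([cH]3[c]4([cH]5[c]61C)C)C`

The organic partner is a tetralone, a ketone in which C5 carries O3 and sits in a ring fused to a methoxy-bearing aromatic ring, with an ethyl-substituted benzyl group on the stereocentre next to C5; it meets a ruthenium hydride complex, and the step reads `CCc1ccccc1C[C@@H]1CCc2cc(OC)ccc2[C:5]1=[O:3].[RuH:4]<-1<-2<-3<-4<-5<-6([N](S(C)(=O)=O)CC[NH2:1]1)<-[cH]1[c]2([cH]3[c]4([cH]5[c]61C)C)C>>CCc1ccccc1C[C@@H]1CCc2cc(OC)ccc2[C@@H:5]1[OH:3].[Ru:4]<-1<-2<-3<-4<-56(<-[c]7(C)[cH]1[c]5(C)[cH]4[c]3([cH]72)C)[NH:1]CC[N]6S(C)(=O)=O`. The two molecules form one complex at the start and at the end. Both geometries and energies were computed with a neural network potential, OrbMol v2. In the starting complex Ru4 holds mesitylene and a mesylated ethylenediamine; Ru4 also carries H4, N1 is an amine nitrogen bearing H1 and one further hydrogen, and the other nitrogen of the diamine bears the methanesulfonyl group. The change drawn is a transfer of two hydrogens, one from ruthenium and one from nitrogen, to a carbonyl group. As drawn, C5-H4 and O3-H1 form while Ru4-H4 and N1-H1 break, and the drawing ends with a secondary alcohol, with C5 now a stereocentre.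

The drawing leaves questions open. Which way does the ketone turn toward the metal? Where do the hydrogens stand at the saddle point, and do they cross in one event?

In the arrangement computed, the aromatic ring on C5 points away from the ring ligand of Ru4. No bond lengths are given for the start and the end, as too few were checked. Take the hydride path, then the proton path. Ru4-H4 measures 2.00 Å in the transition structure, and at the saddle point C5-H4 measures 1.23 Å. N1-H1 stands at 1.14 Å in the transition state, and O3-H1 is 1.37 Å at the saddle. The angle Ru4-H4-C5 measures 148° in the transition structure, and the angle N1-H1-O3 measures 168° at the saddle. At the transition state O3-C5 measures 1.33 Å, and at the saddle point Ru4-N1 reads 2.10 Å. The hydride still bridges metal and carbon at the saddle point, nearer to carbon, while the proton is on the move. A stop on the way, at an ion pair in which only the hydride has moved, is not ruled out by this method, and it would mean a second saddle point.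

OrbMol v2 aims to copy ωB97M-V/def2-TZVPD, and a small network trained at this level on like steps corrected its electronic energies. Electronic energies include no zero-point energy, while a hydrogen moves in this step. Gas-phase electronic energy is meant, counted from the starting form. The step must cross a 21.1 kcal/mol barrier. The start is one located arrangement of the partners, in one conformer, which need not be the lowest. The step ends 10.1 kcal/mol above its start, leaving 11.0 kcal/mol for the reverse step. The other steps of the cycle were not calculated.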